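`C[C:3]1=[C:4](c2ccccc2Cl)[N:6](C)[C:7](=[O:1])[C:8]1=O`

Read as drawn, the reactant carries methyl groups on C3 and N6 and an ortho-chlorophenyl group on C4, and the reaction is `C[C:3]1=[C:4](c2ccccc2Cl)[N:6](C)[C:7](=[O:1])[C:8]1=O>>C[C:3](/[C:4](c1ccccc1Cl)=[N:6]/C)=[C:8]=O.[C-:7]#[O+:1]`. As drawn, from left to right, this step is a loss of carbon monoxide from a pyrrole-2,3-dione to an imidoylketene.

The reactant `C[C:3]1=[C:4](c2ccccc2Cl)[N:6](C)[C:7](=[O:1])[C:8]1=O` is built on a five-membered ring of C3, C4, N6, C7 and C8, with nitrogen as its one heteroatom. C3 and C4 are joined by the only carbon-carbon double bond of the ring. N6 is bonded to C4 and C7, its methyl group is its third substituent, and it carries no hydrogen. C7 is a carbonyl carbon, doubly bonded to O1 and flanked by N6 and C8. C8 is another carbonyl carbon, with an unlabelled oxygen, and it stands between C7 and C3. The two carbonyl groups therefore sit on adjacent ring atoms. The reactant is drawn with no formal charges.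

Two bonds break, and both end at C7: N6-C7 and C7-C8. The carbon monoxide `[C-:7]#[O+:1]` consists of C7 and O1. In it, C7-O1 rises to a triple bond, with a negative formal charge drawn on C7 and a positive one on O1. The other product, `C/[N:6]=[C:4](/[C:3](C)=[C:8]=O)c1ccccc1Cl`, is an open chain. N6-C4 rises to a double bond. C3-C4 drops to a single bond. C8-C3 rises to a double bond, and C8 now bears two double bonds, one to C3 and one to its oxygen.

In this class one molecule passes through the saddle point; level, geometries and harmonic frequencies: B3LYP-D3(BJ)/def2-SVP, gas phase; both barriers count from the reactant at its lowest located minimum. Zero-point energy is what a molecule's vibrations keep at absolute zero; a barrier takes in its change from starting point to saddle point. This reaction's barrier: 49.5 kcal/mol in electronic energy, 46.0 kcal/mol with zero-point energy; the correction is -3.5 kcal/mol. 176 reactions counted for the class: a median correction of -3.5 kcal/mol, four in five between -3.7 kcal/mol and -3.2 kcal/mol. Among these reactions a correction of -3.5 kcal/mol brought the electronic barrier to the one with zero-point energy, within a margin of 0.3 kcal/mol, in at least four cases in five. Here: 46.0 kcal/mol with the median correction, 46.0 kcal/mol by the calculation: 0.0 kcal/mol apart, inside the margin.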